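The bonds that have to change all stand in the drawing: `c1ccc([C:9]#[N+:4][S-:5])cc1.COC[CH:3]=[CH2:8]>>COC[C@H:3]1[C:9](c2ccccc2)=[N:4][S:5][CH2:8]1`. C9-C3 forms, joining carbon C9, which bears the phenyl ring, to carbon C3, which bears the methoxymethyl group. S5-C8 forms, joining the terminal sulfur to the methylene end of the alkene. C3-C8 drops to a single bond. C9-N4, drawn as a triple bond on the left, stands as a double bond on the right. The new ring holds C3, C9, N4, S5 and C8.

As drawn, from left to right, this step is a 1,3-dipolar cycloaddition of a nitrile sulfide to an alkene.

How high is the barrier of this step? One saddle point can carry several correct numbers, so two questions stay open: which kind of energy is counted, and from which zero? Take one convention to begin with: what follows is electronic energy at ωB97M-V/def2-TZVP on geometries from B3LYP-D3(BJ)/def2-SVP in the gas phase, with each barrier counted from the separated molecules, wherever nothing else is named. The saddle point carries a barrier of 9.2 kcal/mol at ωB97M-V/def2-TZVP//B3LYP-D3(BJ)/def2-SVP in the gas phase, in electronic energy, above the separated molecules.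

What becomes of that number once zero-point motion enters? The calculation then has a barrier of 10.5 kcal/mol at ωB97M-V/def2-TZVP//B3LYP-D3(BJ)/def2-SVP in the gas phase, in electronic energy with zero-point energy, above the separated molecules.

And once the thermal terms of enthalpy enter? The count comes to a barrier of 10.0 kcal/mol at ωB97M-V/def2-TZVP//B3LYP-D3(BJ)/def2-SVP in the gas phase, in enthalpy, above the separated molecules.

The step to free energy is the next question. With harmonic modes the saddle point carries a barrier of 23.2 kcal/mol at ωB97M-V/def2-TZVP//B3LYP-D3(BJ)/def2-SVP in the gas phase, in free energy (harmonic, 1 atm), above the separated molecules.

What does the treatment of the low modes do? The scheme after Grimme brings a barrier of 23.8 kcal/mol at ωB97M-V/def2-TZVP//B3LYP-D3(BJ)/def2-SVP in the gas phase, in free energy (low modes after Grimme, 1 atm), above the separated molecules.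

One choice remains for a free energy. A standard state fixes the concentration of each dissolved species to which a free energy refers. With the low modes kept after Grimme, the other standard state yields a barrier of 21.9 kcal/mol at ωB97M-V/def2-TZVP//B3LYP-D3(BJ)/def2-SVP in the gas phase, in free energy (low modes after Grimme, 1 M), above the separated molecules. The harmonic counterpart stands at a barrier of 21.3 kcal/mol at ωB97M-V/def2-TZVP//B3LYP-D3(BJ)/def2-SVP in the gas phase, in free energy (harmonic, 1 M), above the separated molecules.

From where is the climb counted? Up to here the zero has been the pair of separated molecules. The two partners also form a complex at the reactant end of the path, and that minimum is a zero of its own. This zero gives a barrier of 15.7 kcal/mol at ωB97M-V/def2-TZVP//B3LYP-D3(BJ)/def2-SVP in the gas phase, in electronic energy, above the complex of the two partners. The free-energy counterpart is a barrier of 17.9 kcal/mol at ωB97M-V/def2-TZVP//B3LYP-D3(BJ)/def2-SVP in the gas phase, in free energy (low modes after Grimme, 1 M), above the complex of the two partners.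

How far apart do the two zeros lie on the level of the geometries? Counted from the complex of the two partners the barrier in electronic energy at B3LYP-D3(BJ)/def2-SVP in the gas phase is 9.0 kcal/mol higher than counted from the separated molecules. The depth of the complex is no sharp number here: in a double-zeta basis close partners borrow each other's basis functions, and that lowers both the complex and the transition state by a few kcal/mol against the separated molecules.

Where does the step lead? The path ends in a -44.0 kcal/mol reaction energy at ωB97M-V/def2-TZVP//B3LYP-D3(BJ)/def2-SVP in the gas phase, in electronic energy, between the minima at the two ends of the path. The step shows a -33.6 kcal/mol reaction energy at B3LYP-D3(BJ)/def2-SVP in the gas phase, in electronic energy, between the minima at the two ends of the path.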